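Drawn as `C(C[N:5]([C@@H]1CCc2c(cccc2)[C@H](C1)O)C)Cc1ccccc1.[CH3:7][Cl:6]>>C(CC[N+:5](C)([C@@H]1CCc2ccccc2[C@H](C1)O)[CH3:7])c1ccccc1.[Cl-:6]`, what does it cost to shift C7 from Cl6 to N5? The drawing shows an SN2 attack on an alkyl halide by a tertiary amine.

N5 carries three carbon groups: a methyl group, a three-carbon chain ending in a phenyl ring, and a ring carbon. That ring has seven members, is fused to a benzene ring and bears a hydroxyl group. C7 carries three hydrogens and Cl6. N5-C7 forms and C7-Cl6 breaks. In the product, N5 bears four carbon groups and a positive formal charge, and Cl6 is chloride.

What has to be known about the saddle point? First, how stretched is C7-Cl6, and how close does N5 stand to C7? The yardsticks are C7-Cl6 at 1.79 Å in the path's first minimum and N5-C7 at 1.50 Å at the product end of the path. The calculation places the atoms at lengths of 1.94 Å for N5-C7 and 2.35 Å for C7-Cl6 at the saddle.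

Lengths alone do not say how much bond each contact carries. On that question, charges and Wiberg bond orders stem from GFN2-xTB. The computed structure shows N5-C7 with a bond order of 0.43 in the transition structure and C7-Cl6 with a bond order of 0.48.

Do the three reacting atoms stand in line? The geometry has N5-C7-Cl6 at 178° at the saddle point.

Which partner gives electrons, and which receives them? In the calculation, the substrate has given up charge at the saddle point, and the chloromethane has taken up charge at the transition state.

That leaves the cost. For its height, the scale is gas-phase electronic energy, from the complex of both partners, save where noted. A neural network potential named OrbMol v2 yielded energies and geometries. The shift of C7 from Cl6 to N5 faces a 30.1 kcal/mol barrier. A single starting conformer underlies the barrier. The potential imitates ωB97M-V in def2-TZVPD.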